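Whoever sees only the structures starts here: `C/[CH:3]=[CH:1]/[C:2](c1ccccc1)=[CH:6]\[CH3:8]>>C[CH2:3]/[CH:1]=[C:2](/c1ccccc1)[CH:6]=[CH2:8]`. The forecaster reasoned that the two double bonds would each shift by one position as H8 crossed the chain.

As drawn, from left to right, this step is a [1,5]-sigmatropic hydrogen shift.

What exactly does the drawing fix? C8 is a methyl carbon on C6. C6 is doubly bonded to C2, C2 is singly bonded to C1, and C1 is doubly bonded to C3, which carries a methyl group of its own. A phenyl group stands on C2. The bond H8-C8 breaks and H8-C3 forms. C8-C6 rises to a double bond and C6-C2 drops to a single bond. C2-C1 rises to a double bond and C1-C3 drops to a single bond. The product, `[CH2:8]=[CH:6]/[C:2](=[CH:1]\[CH2:3]C)c1ccccc1`, ends in a vinyl group made of C6 and C8, and C3 now belongs to an ethyl group.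

What should such a step cost? The forecaster judged it demanding because the chain would have to fold and H8 would have to bridge two carbons that are not bonded to each other. The forecaster reasoned that the phenyl group on C2 would delocalize some radical-like character in the cyclic array and would take a little off the barrier.

Where along the path should the transition state stand? The forecaster expected an internal double bond to be traded for a terminal one, and it reasoned that the step would be mildly uphill. The forecaster thought this would push the transition state a little toward the product, but it judged that two carbons of similar character would keep it balanced. The forecaster expected H8-C8 and H8-C3 to come out at like lengths, with the forming bond marginally the longer, and it judged the position central.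

Those are claims, and each one needs a number before it can be weighed. What follows is electronic energy at ωB97M-V/def2-TZVP on geometries from B3LYP-D3(BJ)/def2-SVP in the gas phase, with each barrier counted from the reactant at its lowest located minimum, wherever nothing else is named.

Is there a genuine saddle point between the two minima? The calculation locates one with a single imaginary frequency of 1568i cm-1.

How much energy does the climb take? The barrier in electronic energy above the reactant at its lowest located minimum in the gas phase, always with the saddle point and the minima on both sides as optimised at B3LYP-D3(BJ)/def2-SVP, comes to 36.9 kcal/mol at B3LYP-D3(BJ)/def2-SVP, 38.2 kcal/mol at B3LYP-D3(BJ)/def2-TZVP, 40.0 kcal/mol at M06-2X/6-311+G(d,p), 39.9 kcal/mol at ωB97X-D/6-311+G(d,p) and 40.4 kcal/mol at ωB97M-V/def2-TZVP. The blind forecast of 36.0 kcal/mol for the barrier in electronic energy above the reactant at its lowest located minimum at ωB97M-V/def2-TZVP//B3LYP-D3(BJ)/def2-SVP in the gas phase proved 4.4 kcal/mol too low.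

Does a surrounding medium move that barrier? The barrier, counted from the reactant at its lowest located minimum, moves by 0.4 kcal/mol on the way from the gas phase into the SMD (solvation model based on density) continuum model of acetonitrile, at B3LYP-D3(BJ)/def2-SVP, in electronic energy: the two values count as about the same.

And what separates the two ends of the path? The calculation arrives at a reaction energy of 3.0 kcal/mol at ωB97M-V/def2-TZVP//B3LYP-D3(BJ)/def2-SVP in the gas phase, in electronic energy, between the reactant and the product, each at its lowest located minimum.

Now the geometry, one bond at a time, since a single distance says nothing without its starting point. The breaking bond begins with an H8-C8 distance of 1.10 Å at the reactant end of the path. The optimised saddle point has an H8-C8 distance of 1.45 Å at the transition state. The forecast of 1.40 Å for H8-C8 proved 0.05 Å too short, which counts as a hit.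

The forming bond is best read from its other end, where the path finishes with an H8-C3 distance of 1.10 Å at the product end of the path. The same saddle point carries an H8-C3 distance of 1.42 Å at the transition state. The forecast of 1.45 Å for H8-C3 proved 0.03 Å too long, which counts as a hit.

Distances alone leave open how far the bonding itself has come, and that needs a second measure. By bond order is meant the Wiberg bond order in the IAO basis, by charge the IAO charge, at B3LYP-D3(BJ)/def2-SVP.

The moving hydrogen is bound at the transition state with an H8-C3 bond order of 0.47 at the transition state and an H8-C8 bond order of 0.45. What about the carbons of the chain? One end of it shows a C8-C6 bond order of 1.41 and a C6-C2 bond order of 1.40. The other end shows a C2-C1 bond order of 1.42 and a C1-C3 bond order of 1.36.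

Does H8 take charge with it on the way across? The calculation assigns 0.14 e on H8 at the reactant end of the path and 0.14 e on H8 at the transition state.

One question remains: how do the changes run along the path? Along the path the bonds change in one stage. Along the path H8-C8 and H8-C3 change together. H8-C3 has made 50% of its change in bond order at the transition state. H8-C8 has made 53% of its change in bond order. The two bonds also give a synchronicity of 0.96 at the transition state. The blind forecast that the transition state would be central holds: this is a central transition state.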